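A: Start from the drawing, `N/[CH:9]=[CH:2]/[C:8](O)=[CH2:1]`. An open chain of four carbons holds two double bonds. The amino group sits on the terminal carbon C9, the hydroxy group on the inner carbon C8, and the other terminus, C1, is a plain methylene end.

B: And the product is `N[CH:9]1[CH2:1][C:8](O)=[CH:2]1`. What has to change?

A: C9-C1 forms, and that closes a ring of four atoms. C8-C1 drops to a single bond. C2-C9 drops to a single bond. C8-C2 rises to a double bond. Nothing breaks.

B: What would one expect from the structures alone?

A: The forecaster read it as a four-electron ring closure that should stay pericyclic. Both substituents were taken as donors with no acceptor among them, so no polar shortcut was expected. The closure should be costly, though the donors might bring the barrier somewhat below that of the unsubstituted parent. The new bond should still be long at the saddle point, and the amino group might stretch it a little beyond the parent value.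

B: Then the geometry. How far apart are the termini at the saddle point?

A: The geometry comes from B3LYP-D3(BJ)/def2-SVP in the gas phase, and it shows C9-C1 at 2.15 Å at the transition state. On that distance, the forecast of 2.16 Å for C9-C1 came out 0.01 Å too long, which counts as a hit. For scale, the closed ring has C9-C1 at 1.59 Å at the product end of the path.

B: How much of a bond is that already?

A: By bond order, C9-C1 has come 52% of the way from its reactant to its product Wiberg bond order at the transition state. The other ring bonds are in between as well: the calculation gives C8-C2 with a Wiberg bond order (IAO basis) of 1.54 and C8-C1 with a Wiberg bond order (IAO basis) of 1.25.

B: So where does the saddle point lie along the path?

A: At this level the transition state is central, and the path runs in one stage.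

B: Does any charge build up on the termini, as a polar route would need?

A: Look at C9, the carbon bearing the amino group. The calculation gives C9 carrying an IAO charge of 0.00 e at the reactant end of the path and then C9 carrying an IAO charge of 0.04 e at the transition state.

B: And the methylene end?

A: There the calculation gives C1 carrying an IAO charge of -0.44 e at the reactant end of the path and C1 carrying an IAO charge of -0.43 e at the transition state.

B: Now the cost. What is the climb?

A: This level of theory gives a barrier of 35.1 kcal/mol in electronic energy above the minimum at the reactant end of the path. The step ends at a reaction energy of 15.6 kcal/mol in electronic energy.

B: And the forecaster's figure for the climb?

A: On the barrier, the forecast of 40.0 kcal/mol for the barrier in electronic energy came out 4.9 kcal/mol too high.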